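Study notes, for later me.

Start at the reactant end, the bicycle on the left of the arrow: `CO[C:1]1=[CH:5][C@H:2]2[C:3](=O)[O:7][C@@H:11]1[C:6](Br)=[C:8]2C>>CO[c:1]1[cH:5][cH:2][c:8](C)[c:6](Br)[cH:11]1.O=[C:3]=[O:7]`. C2 and C11 are the two bridgeheads, and three bridges join them. One runs through C5 and C1, and C1 carries the methoxy group. One runs through C8 and C6; C8 carries the methyl group and C6 the bromine. The third runs through C3, with its carbonyl oxygen, and O7. C5, C2 and C11 each carry a hydrogen. C5-C1 and C8-C6 are drawn double on the left.

On the right of the arrow, the carbons C1, C5, C2, C8, C6 and C11 make up the ring of `CO[c:1]1[cH:5][cH:2][c:8](C)[c:6](Br)[cH:11]1`, and C3 and O7 leave as `O=[C:3]=[O:7]`. C1 is bonded to C11 and C6 is bonded to C11, so the methoxy group and the bromine stand on the two ring carbons that flank C11. Two bonds break as drawn, C2-C3 and C11-O7, and they are the two links that tie C3 and O7 to the rest of the bicycle.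

As drawn, from left to right, this step is a retro-Diels-Alder loss of carbon dioxide from the bicyclic adduct of a 2-pyrone and an alkyne.

Conventions for these notes: barriers are counted from the minimum at the reactant end of the path; unless something else is named they are given in electronic energy, in the gas phase, at B3LYP-D3(BJ)/def2-SVP. Also, the bond orders are of Wiberg's kind, in the IAO basis and the charges are IAO charges.

C2-C5, C2-C8, C1-C11 and C11-C6 are drawn single on the left and gain double-bond character in the ring on the right. O7-C3 is drawn single on the left and rises to a double bond in the carbon dioxide.

Now C2-C3 and C11-O7 on the way up: at 25% of the stretch of the path in which the bonds change the electronic energy at B3LYP-D3(BJ)/def2-SVP in the gas phase is 15.7 kcal/mol above the minimum at the reactant end of the path, with C2-C3 at 1.65 Å (bond order 0.78), C11-O7 at 1.84 Å (0.60).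

Where does the transition state lie? The transition state comes at 37% of the stretch of the path in which the bonds change. Judged by how far the bond changes have come, the transition state is early.

How high does it stand? The calculation finds a barrier in electronic energy above the minimum at the reactant end of the path at B3LYP-D3(BJ)/def2-SVP in the gas phase that comes to 17.7 kcal/mol. Beside that stands a barrier in electronic energy above the minimum at the reactant end of the path at ωB97M-V/def2-TZVP//B3LYP-D3(BJ)/def2-SVP in the gas phase that comes to 22.6 kcal/mol.

Do C2-C3 and C11-O7 change together, or one after the other? Along the path C11-O7 changes before C2-C3. Which of the two has come further at the transition state? At the transition state, C11-O7 is further along than C2-C3. And where does each reach the midpoint of its change? C11-O7 reaches half of its change at 35% of the stretch of the path in which the bonds change, and C2-C3 reaches half of its change at 52% of that stretch. The path has a single stage.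

Then C2-C3 and C11-O7 again: at 75% of the stretch of the path in which the bonds change the electronic energy at B3LYP-D3(BJ)/def2-SVP in the gas phase is 3.1 kcal/mol below the minimum at the reactant end of the path, with C2-C3 at 2.11 Å (bond order 0.21), C11-O7 at 2.25 Å (0.07).

At 75% of that stretch the path is not yet at its end: the energy there lies 46.3 kcal/mol above the minimum at the product end of the path. The step has a reaction energy in electronic energy between the minima at the two ends of the path at B3LYP-D3(BJ)/def2-SVP in the gas phase that comes to -49.4 kcal/mol.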